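Each of these molecules is built from aromatic ring systems tied together by one single bond between ring carbons, and that bond is the only link between the two halves. In each the step is a rotation around the bond that joins two aromatic rings, through the flat form. I take the molecules in turn, and for each one I look first at the ring atoms that flank the bond. The origin of structures and energies is the neural network potential OrbMol v2. The first, `c1cn2[c:5]([cH:6]c1)[c:1]([c:7](n2)C(C)C)-[c:4]1[c:2](cc(Cl)n[n:8]1)[CH3:3]`, case A, holds a pyridazine ring on a fused pair of rings, one five-membered and one six-membered, that share a nitrogen atom, and C4-C1 is the bond between the halves. The pyridazine carries a chlorine atom across the ring from C4. The six-membered ring of the fused pair carries hydrogens on all its free carbons, H6 among them. Of the four atoms beside the axis of case A, N8 is bare, C2 bears a methyl group, C5 belongs to a fused ring and C7 bears a branched alkyl carbon. At the transition state C2 of case A faces C5 and N8 faces C7. The angle between the two ring planes of case A moves from about 60° through 0° at the saddle point to about 60°. The second, `[n:13]1n(C(C)C)c2c(C(F)(F)F)ccc[c:15]2[c:9]1-[c:10]1[c:14](cc(O)c[cH:11]1)[CH3:12]`, case B, is an indazole whose C9 is bonded to C10 of a benzene ring. An isopropyl group sits on the ring nitrogen beside N13, a trifluoromethyl group sits on the benzene half of the indazole, and a hydroxyl group sits across the single ring from C10. Around C10-C9 of case B, C15 belongs to a fused ring, N13 is bare, C14 bears a methyl group and C11 bears a hydrogen. At the transition state C14 of case B faces N13 and C11 faces C15. The twist of one ring against the other of case B goes from about 50° at the start to 0° at the transition state and to about 50° at the end. The potential was fitted to ωB97M-V with def2-TZVPD. The third, `[c:17]1([CH3:18])[c:22](-[c:21]2[c:20]3ccccc3c(NCCC)c(C)[n:19]2)[c:16](cc(c1)C)OC`, case C, is an isoquinoline whose C21, bonded to N19, carries a benzene ring through C22. The isoquinoline also carries a methyl group on the other carbon beside N19 and a propylamino group on the carbon after that, and its outer benzene ring carries only hydrogens. A further methyl group sits across the single ring from C22. Around C22-C21 of case C, C16 bears a methoxy group, C17 bears a methyl group, N19 is bare and C20 belongs to a fused ring. In the flat form of case C C17 lines up with N19, and C16 with C20. The angle between the two ring planes of case C is about 70° at the start, 15° at the saddle and about 70° at the end. How do the barriers rank across these molecules? The measure is gas-phase electronic energy, from the first minimum. The calculation shows an 11.7 kcal/mol barrier for case A and a barrier of 4.4 kcal/mol for case B. The third entry is a climb of 27.2 kcal/mol to the saddle point for case C. One starting conformer of each molecule was followed. End minus start of case A is 0.0 kcal/mol, too little to call one the lower. The end of case B lies at 0.0 kcal/mol against the start, which counts as level. End minus start of case C is 0.0 kcal/mol, too little to call one the lower. From the lowest barrier to the highest the order is case B, case A, case C. Where C2 of case A passes C5, H3···H6 closes to 1.92 Å at the saddle point. On the edge where C14 of case B faces N13, the closest contact at the saddle point is H12···N13 at 2.50 Å. Each molecule has one located transition state here, and more may exist. On the edge where C17 of case C faces N19, the closest contact at the transition state is H18···N19 at 2.37 Å. The molecules differ in more than the groups next to the axis.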